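How high is the barrier in this molecule? We put the whole structure on the board: `FC(F)(F)c1ccc(cc1)-c1c2c(n(C3[CH2:6][N:3]([C:4](=[O:2])[C:5](F)=[CH2:7])[CH2:1]3)n1)nccc2`. What happens here is a turn about the carbon-nitrogen bond of a tertiary amide. We begin at the amide nitrogen N3, which sits in an azetidine ring and is bonded to C1, C6 and the carbonyl carbon C4. C1 and C6 both join the remaining ring carbon, which carries a fused pyrazole and pyridine bicycle through a pyrazole nitrogen, and that bicycle bears a trifluoromethylphenyl group. The origin of the energies and coordinates is OrbMol v2, a neural network potential. Now we read the acyl side: C4 holds O2 and C5, C5 holds a fluorine, and C5 and C7 form a terminal alkene. We have several things to ask of this drawing. Which ring carbon keeps O2 company at each end of the motion? How far does C4-N3 stretch on the way over? What does N3 do with its three bonds? Does the fluoroalkene arm sit still while the amide turns? Do the two ends come out level?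

We take the ends first. The side of O2 is held by C1 at the start and by C6 at the end. C1 and C6 are alike in the drawing, so any gap between the ends comes from the shape of the rest. Next we follow two torsions along the path. The dihedral angle O2-C4-N3-C6 reads 51° in the transition structure, against about 145° at the start and about -15° at the end. The torsion O2-C4-N3-C1 passes from about 15° at the start to -51° in the transition state and to about -145° at the end. At the transition state C1 and C6 straddle the carbonyl plane and lean toward O2. We now read the bonds and angles at the centre. At the start C4-N3 is 1.36 Å, at the transition state 1.43 Å, at the end 1.36 Å. At the start the sum of the three bond angles at N3 is 345°, at the saddle point about 320°, at the end 345°. C4-O2 stands at 1.20 Å in the transition structure, against 1.21 Å at the start and 1.21 Å at the end. C4-C5 is 1.50 Å at the start, 1.49 Å in the transition state and 1.50 Å at the end. Then we look along the acyl arm. C5-C4 turns as well on the way. The twist about C5-C4 (zero when flat) moves from about 30° through about 0° in the transition structure to about 30°. OrbMol v2 approximates ωB97M-V in def2-TZVPD. We turn to the energies. The scale is gas-phase electronic energy, from the starting form. The calculation shows a climb of 11.6 kcal/mol to the saddle point. The path began from a single initial conformer. The end lies at 0.2 kcal/mol against the start, which counts as level. Only one of the two ways over the top was followed.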